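Start with the drawing: `[CH:5]#[N+:8][NH-:9].CN(C)[C:4]#[N:6]>>CN(C)[c:4]1[nH:9][n:8][cH:5][n:6]1`. Look first at what sits on the atoms that have to react. C4 is the carbon of a cyano group, and it carries a dimethylamino group directly. N6, at the other end of that cyano group, carries nothing at all. On the other molecule, C5 bears one hydrogen and is drawn with a triple bond to N8, which holds the formal plus charge. N9 holds the formal minus charge and bears one hydrogen. Partner A is `[CH:5]#[N+:8][NH-:9]`, which bears C5, N8 and N9, and partner B is `CN(C)[C:4]#[N:6]`, which bears C4 and N6. As drawn, from left to right, this step is a 1,3-dipolar cycloaddition of a nitrile imine to a nitrile.

Two bonds have to form, C5-N6 and N9-C4, and with them a ring of five atoms closes. The hydrogens stay on C5 and N9, and the dimethylamino group stays on C4. Nothing breaks outright, yet the product ring holds no triple bond. That leaves some open questions for a chemist. Do the two new bonds grow in step, or does one get there first? Which partner hands over electrons? What does it cost to bend each molecule into shape, how high is the climb, and where does the step end?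

Take the geometry of the saddle point, which has C5-N6 at 1.94 Å and N9-C4 at 2.69 Å at the transition state. For scale, the finished ring has C5-N6 at 1.36 Å at the product end of the path and N9-C4 at 1.36 Å. To say how far each bond has come, we need a measure: charges are IAO charges and bond orders are Wiberg bond orders in the IAO basis, at B3LYP-D3(BJ)/def2-SVP. On that measure, C5-N6 has covered 29% of the way to its product bond order at the transition state, and N9-C4 has covered 7% of the way to its product bond order. Along the path N9-C4 lags behind C5-N6. The path runs in two stages through a single transition state, with no minimum between them. The transition state is early.

Now the electrons: which way do they move on the way to this point? Partner B has given up 0.17 e of charge at the transition state, and partner A has taken up 0.17 e of charge at the transition state.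

Energies come next, and the ground rules for them are these: the level is ωB97M-V/def2-TZVP//B3LYP-D3(BJ)/def2-SVP in the gas phase and the energies are given in free energy (harmonic, 1 atm), unless something else is named; a barrier is counted from the complex of the two partners. For the climb from the complex, the calculation gives a 15.9 kcal/mol barrier in free energy (harmonic, 1 atm) above the complex of the two partners at ωB97M-V/def2-TZVP//B3LYP-D3(BJ)/def2-SVP in the gas phase.

What does the bending cost each partner? The electronic distortion energy of partner A at B3LYP-D3(BJ)/def2-SVP in the gas phase, 17.2 kcal/mol, is larger than that of partner B, 1.4 kcal/mol. Setting that cost against the attraction between the two, the 17.2 kcal/mol of electronic energy to distort partner A, the 1.4 kcal/mol of electronic energy to distort partner B and the electronic interaction energy of -15.1 kcal/mol between them add up to the barrier of 3.5 kcal/mol in electronic energy above the separated molecules at B3LYP-D3(BJ)/def2-SVP in the gas phase.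

A synthetic chemist picks a solvent, so what do the continuum models do to that electronic barrier? Going from the gas phase to the SMD (solvation model based on density) continuum model of toluene at B3LYP-D3(BJ)/def2-SVP, in electronic energy, raises the barrier, counted from the separated molecules, by 2.0 kcal/mol. Going from the gas phase to the SMD (solvation model based on density) continuum model of acetonitrile at B3LYP-D3(BJ)/def2-SVP, in electronic energy, raises the barrier, counted from the separated molecules, by 4.9 kcal/mol.

And where does the step end? Back in the gas phase, the path finishes with a reaction energy in free energy (harmonic, 1 atm) between the minima at the two ends of the path at ωB97M-V/def2-TZVP//B3LYP-D3(BJ)/def2-SVP in the gas phase that comes to -72.7 kcal/mol.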